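Notes to self, starting at the reactant end of the path, every bond still as drawn on the left: `C1C[C:8](=[O+:9][O-:3])C1.CC(C)(C)[SH:4]>>CC(C)(C)[S:4][C:8]1([O:9][OH:3])CCC1`. As drawn, from left to right, this step is an addition of the S-H bond of a single thiol molecule across a carbonyl oxide, computed in the gas phase.

The left-hand molecule has a four-membered carbon ring. One ring carbon, C8, carries a double bond to O9, which bears the formal plus charge, and O9 carries O3, which bears the formal minus charge. O3 holds no hydrogen on this side. The partner is a thiol: a tert-butyl group on S4, and S4 also holds H4.

Now the right-hand side, `CC(C)(C)[S:4][C:8]1([O:9][OH:3])CCC1`. C8 has four single bonds there: two to its ring neighbours, one to O9 and one to S4. The former H4 stands on O3, and the whole molecule is drawn with no formal charges. The tert-butyl group and the other ring carbons stay as drawn.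

So the list of changes goes like this: C8-S4 forms, O3-H4 forms, S4-H4 breaks, and C8-O9 drops to a single bond. That makes two bonds that form and one that breaks, all in the same step. H4 has to pass from S4 to O3, and S4 has to bind C8.

For these notes, unless the sentence names something else, read every energy as electronic energy at B3LYP-D3(BJ)/def2-SVP in the gas phase and every barrier as measured from the complex of the two partners. Likewise, charges are IAO charges and bond orders are Wiberg bond orders in the IAO basis.

The three labels to read along the path are C8-S4, O3-H4 and S4-H4. For these three, once 26% of the stretch of the path in which the bonds change lies behind, the electronic energy at B3LYP-D3(BJ)/def2-SVP in the gas phase has come to 1.5 kcal/mol above the complex of the two partners; C8-S4 measures 2.67 Å (bond order 0.23), O3-H4 measures 1.60 Å (0.20), S4-H4 measures 1.44 Å (0.77).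

Where does the transition state lie? The transition state lies at 27% of the stretch of the path in which the bonds change. How high is it? The calculation finds a 1.5 kcal/mol barrier in electronic energy above the complex of the two partners at B3LYP-D3(BJ)/def2-SVP in the gas phase. Beside that stands a 3.8 kcal/mol barrier in electronic energy above the complex of the two partners at ωB97M-V/def2-TZVP//B3LYP-D3(BJ)/def2-SVP in the gas phase.

How far have the bond changes come at that saddle point? Judged by how far the bond changes have come at the transition state, 20% on average (under 40% early, over 60% late), the transition state is early; the per cent of the stretch says where it lies on the way, which is another measure. And how do O3-H4 and S4-H4 compare there? O3-H4 and S4-H4 are about equally far along at the transition state.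

Do O3-H4 and S4-H4 change together or one after the other along the path? Along the path O3-H4 and S4-H4 change together. In figures, O3-H4 is half changed at 37% of the stretch of the path in which the bonds change, and S4-H4 is half changed at 37% of that stretch. And C8-S4? C8-S4 is half changed at 41% of that stretch. As for the overall profile, the path runs in one stage.

The same three labels again, C8-S4, O3-H4 and S4-H4, at the last point worth noting: once 98% of the stretch of the path in which the bonds change lies behind, the electronic energy at B3LYP-D3(BJ)/def2-SVP in the gas phase has come to 28.7 kcal/mol below the complex of the two partners; C8-S4 measures 1.98 Å (bond order 0.89), O3-H4 measures 0.99 Å (0.78), S4-H4 measures 2.20 Å (0.10). At 98% of that stretch the path is not yet at its end: the energy there lies 5.2 kcal/mol above the minimum at the product end of the path. The step comes with a reaction energy that comes to -33.9 kcal/mol in electronic energy between the minima at the two ends of the path at B3LYP-D3(BJ)/def2-SVP in the gas phase.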